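`[H]/N=[C:9](N)\[N+:3](=[N:4]/[H])[NH-:5]`

Three atoms make up the ring in which everything happens here: C9, N3 and N5. Before any number is asked for, it is worth reading what the drawn structures commit us to. The reactant is `[H]/N=[C:9](N)\[N+:3](=[N:4]/[H])[NH-:5]`. In it the carbon C9, which carries an imine nitrogen and an amino group, is bonded to N3. That nitrogen has a formal positive charge, is double-bonded to N4 and is also bonded to N5, a nitrogen with one hydrogen and a formal negative charge. The product is `[H]/N=[C:9](/N)[NH:5]/[N:3]=[N:4]/[H]`. There C9 is attached to N5, the formal charges are gone, and the three nitrogen atoms stand in a chain, N5 to N3 to N4. The whole change is `[H]/N=[C:9](N)\[N+:3](=[N:4]/[H])[NH-:5]>>[H]/N=[C:9](/N)[NH:5]/[N:3]=[N:4]/[H]`.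

So the carbon group moves from one nitrogen to its neighbour. C9-N3 breaks. N5-C9 forms. The bond between N3 and N5 stays in place as the third side of the ring.

What has to be known? Do the two bonds change together or one after the other? Where do the atoms stand at a point near the start of the stretch, and what is the energy there? How high is the barrier? And where does the path arrive at its product end?

Two conventions are needed before any figure can mean something. On the bonds, by bond order is meant the Wiberg bond order in the IAO basis, by charge the IAO charge. On the energies, unless something else is named, an energy here is an electronic energy at B3LYP-D3(BJ)/def2-SVP in the gas phase, and a barrier is counted from the minimum at the reactant end of the path.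

Take the sequence of the two bonds as the opening matter: along the path C9-N3 changes before N5-C9.

A claim of that kind asks for a look at the molecule itself, at the two distances from C9 to its old and its new nitrogen. 26% into the stretch of the path in which the bonds change, the electronic energy at B3LYP-D3(BJ)/def2-SVP in the gas phase stands at 33.5 kcal/mol above the minimum at the reactant end of the path; N5-C9 is 2.23 Å long (bond order 0.07), C9-N3 is 1.85 Å long (0.51).

The next thing to know is the height of the top of the path. For the saddle point the calculation finds a 42.8 kcal/mol barrier in electronic energy above the minimum at the reactant end of the path at B3LYP-D3(BJ)/def2-SVP in the gas phase. One method alone is a thin basis for trust, and on the same geometries a second one yields a 43.3 kcal/mol barrier in electronic energy above the minimum at the reactant end of the path at ωB97M-V/def2-TZVP//B3LYP-D3(BJ)/def2-SVP in the gas phase.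

What remains is the product end, where the thing to look at is again the pair of distances from C9, along with the energy of the rearranged chain. 100% into the stretch of the path in which the bonds change, the electronic energy at B3LYP-D3(BJ)/def2-SVP in the gas phase stands at 8.3 kcal/mol below the minimum at the reactant end of the path; N5-C9 is 1.46 Å long (bond order 0.94), C9-N3 is 2.27 Å long (0.01).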